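The first thought goes to the two structures themselves: `C/[N:3]=[CH:4]/[CH:8]=[CH:5]\[O:7][C:9](=O)c1cccnc1>>C[N:3](/[CH:4]=[CH:8]\[CH:5]=[O:7])[C:9](=O)c1cccnc1`. The step drawn here, read from left to right, is a 1,5-shift of an acyl group from oxygen to nitrogen. On the left, C9 is the carbonyl carbon of an ester and also carries a pyridine ring, and it is attached to O7 at the end of an open chain. That chain runs from the imine nitrogen N3, which bears a methyl group, through C4, C8 and C5 to O7. The left structure has its double bonds at N3-C4 and C8-C5. On the right, N3 bears the methyl group, the acyl group and C4, while O7 has become the oxygen of an aldehyde. N3-C9 forms and O7-C9 breaks. C4-C8 rises to a double bond and C5-O7 rises to a double bond, whereas N3-C4 drops to a single bond and C8-C5 drops to a single bond.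

The forecaster pictured a cyclic arrangement in which the lone pair on N3 would reach C9 while O7 departed. The forecaster judged this geometry to be favorable. It thought the imine nitrogen a moderate nucleophile. It reasoned that no solvent would stabilise the partly charged tetrahedral carbon at C9. The pyridine ring should make C9 somewhat more electrophilic, and the enolate-like oxygen should be a reasonable leaving group. The forecaster concluded that the barrier should sit below that of an intermolecular aminolysis because of the cyclic arrangement. The forecaster reasoned that trading an enol ester for an amide and an aldehyde would release energy. It pictured a flattened tetrahedral carbon at the saddle point. The forecaster expected N3-C9 to stay longer than O7-C9 there, since nitrogen was thought the weaker bond partner at this stage. The forecaster concluded that the transition state would be central, with the shift roughly midway along the path.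

The calculation now speaks to these items one at a time. What follows is electronic energy at ωB97M-V/def2-TZVP on geometries from B3LYP-D3(BJ)/def2-SVP in the gas phase wherever nothing else is named, with each barrier counted from the minimum at the reactant end of the path. By bond order is meant the Wiberg bond order in the IAO basis, by charge the IAO charge, at B3LYP-D3(BJ)/def2-SVP. For the climb from the ester, the calculation gives a 9.9 kcal/mol barrier in electronic energy above the minimum at the reactant end of the path at ωB97M-V/def2-TZVP//B3LYP-D3(BJ)/def2-SVP in the gas phase. The blind forecast of 27.0 kcal/mol for the barrier in electronic energy above the minimum at the reactant end of the path at ωB97M-V/def2-TZVP//B3LYP-D3(BJ)/def2-SVP in the gas phase came out 17.1 kcal/mol too high. The overall balance of the step comes out as a reaction energy in electronic energy between the minima at the two ends of the path at ωB97M-V/def2-TZVP//B3LYP-D3(BJ)/def2-SVP in the gas phase that comes to -4.0 kcal/mol.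

The saddle point behind this climb has a single imaginary frequency of 299i cm-1. In the motion of that mode, N3-C9 makes up 79% of the stretching of the two forming and breaking bonds in the imaginary mode, and O7-C9 makes up 21% of the stretching of the two forming and breaking bonds in the imaginary mode.

Next come the two bonds at the acyl carbon. The ester linkage starts from O7-C9 measuring 1.38 Å at the reactant end of the path. The optimised structure of the saddle point has O7-C9 measuring 1.54 Å at the transition state. The forecast of 1.85 Å for O7-C9 came out 0.31 Å too long. The amide linkage is defined by N3-C9 measuring 1.43 Å at the product end of the path. The saddle point places N3-C9 measuring 1.83 Å at the transition state. As for this forming bond, the forecast of 1.95 Å for N3-C9 came out 0.12 Å too long, which counts as a hit.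

How do the atoms of the exchange respond? The imine nitrogen starts from a charge of -0.27 e on N3 at the reactant end of the path, and the saddle point carries a charge of -0.17 e on N3 at the transition state. The departing oxygen starts from a charge of -0.32 e on O7 at the reactant end of the path, and the saddle point carries a charge of -0.35 e on O7 at the transition state.

How far has the bonding changed at this point? The chain linking N3 to O7 has C4-C8 with a bond order of 1.22 and C5-O7 with a bond order of 1.24. The same chain holds N3-C4 with a bond order of 1.65 and C8-C5 with a bond order of 1.57. The two bonds at the acyl carbon show N3-C9 with a bond order of 0.47 and O7-C9 with a bond order of 0.69. In terms of progress, N3-C9 has made 45% of its change in bond order, and O7-C9 has made 30% of its change in bond order. The pair has a synchronicity of 0.80 at the transition state. On average the two forming and breaking bonds stand at 37% of their change in bond order at the transition state. The blind forecast that the transition state would be central does not hold: the transition state is early.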